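Student: Here is a step, `CC(C)[C@H:4](CC#N)[C:3](=O)[CH:8]=[N+:9]=[N-:7]>>CC(C)[C@H:4](CC#N)[CH:8]=[C:3]=O.[N:9]#[N:7]`; which bonds have to be made and broken?

Tutor: C4-C8 has to be made, and C4-C3 and C8-N9 have to be broken. The step drawn here, read from left to right, is a Wolff rearrangement. The left side is a single molecule, `CC(C)[C@H:4](CC#N)[C:3](=O)[CH:8]=[N+:9]=[N-:7]`, a diazoketone. Its carbonyl carbon is C3, and C3 is bonded to C4 on one side and to C8 on the other. C8 is the diazo carbon: it carries one hydrogen and the chain of N9 and N7, with a formal positive charge on N9 and a formal negative charge on N7. C4 is a stereocentre as drawn, with an isopropyl group, a cyanomethyl group and a hydrogen beside its bond to C3. The right side has two molecules. One is `CC(C)[C@@H:4]([CH:8]=[C:3]=O)CC#N`, a ketene, and the other is `[N:9]#[N:7]`, dinitrogen, made of N9 and N7. C3-C8 is drawn single on the left and double on the right, which gives the cumulated chain from C8 through C3 to the oxygen. N9-N7 is drawn double on the left and triple on the right, and both formal charges are gone from the drawing.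

Geometries, harmonic frequencies and energies are all computed at B3LYP-D3(BJ)/def2-SVP in the gas phase; the class is one in which one molecule becomes two; each reaction energy is the difference between the separate, relaxed molecules of the two sides: what the product side has, less what the reactant side has. The electronic reaction energy of this step, -21.7 kcal/mol, becomes -24.4 kcal/mol with zero-point energy: the correction amounts to -2.7 kcal/mol. The correction is a change in zero-point energy, the energy that every vibration keeps even at absolute zero: two molecules made from one have fewer vibrations together than the one had. Class aside, over 8,144 computed steps in which one molecule becomes two, none larger than 24 non-hydrogen atoms, the corrections have their median at -3.8 kcal/mol; -5.0 kcal/mol to -2.4 kcal/mol holds four in five; so a step of no known class is estimated by its electronic reaction energy less 3.8 kcal/mol, with 1.4 kcal/mol as the margin. Within the class, over 110 counted steps, the correction has its median at -2.9 kcal/mol; -3.0 kcal/mol to -2.7 kcal/mol holds four of five; this step lies at the upper end of that range. To estimate the reaction energy with zero-point energy of a further step of this class, take 2.9 kcal/mol off its electronic reaction energy and allow 0.2 kcal/mol (how far that range reaches from its median); a margin here is on the correction alone, not on the reaction energy's own accuracy. This step by the coarser rule: -25.5 kcal/mol, against -24.4 kcal/mol from the calculation, a gap of 1.1 kcal/mol, inside that rule's margin of 1.4 kcal/mol. With the class known, -21.7 kcal/mol less 2.9 kcal/mol comes to -24.6 kcal/mol, which leaves 0.2 kcal/mol to the computed -24.4 kcal/mol, inside the class's margin of 0.2 kcal/mol; on this step the class's rule is the closer of the two. This step's electronic reaction energy is better taken from ωB97M-V/def2-TZVP, which on the same geometries gives -32.2 kcal/mol.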